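`C=C/[CH:7]=[C:1](CC)\[CH:9]=[CH:4]/[CH3:8]>>C=C[CH2:7]/[C:1](CC)=[CH:9]\[CH:4]=[CH2:8]`

`C=C/[CH:7]=[C:1](c1ccc(Br)cc1)\[CH:9]=[CH:4]/[CH3:8]>>C=C[CH2:7]/[C:1](c1ccc(Br)cc1)=[CH:9]\[CH:4]=[CH2:8]`

The two reactions shown share their class: either one, taken from left to right as drawn, is a [1,5]-sigmatropic hydrogen shift.

The single change between the two structures is the group on C1: the ethyl member carries an ethyl group there, the 4-bromophenyl member a 4-bromophenyl group. On the left-hand side of each reaction stands an open carbon chain, with a vinyl group on C7, double bonds at C1-C7 and C4-C9, and a methyl end at C8 that holds H8. On the right-hand side stands an isomer of that chain: C7 is a methylene carbon holding the former H8, and C8 is a methylene end. Between the two sides, H8-C7 forms and H8-C8 breaks. C8-C4 rises to a double bond and C9-C1 rises to a double bond; C4-C9 drops to a single bond and C1-C7 drops to a single bond. The changed group stands on C1 on each side, directly on an atom whose bonds change. C1 lies next to C7, the carbon that holds H8 on the right-hand side, and C9 and C4 separate it from C8, the carbon that holds H8 on the left-hand side. The ethyl group is bound through its methylene carbon, the 4-bromophenyl group through a ring carbon.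

Lower means more negative or less positive, and a lower member is named only where the two differ by more than 1.0 kcal/mol; either member's reaction energy is a difference between the reactant and the product, each at its lowest located minimum: right-hand side less left-hand side; structures are not part of the comparison: reactants and products are those optimised at B3LYP-D3(BJ)/def2-SVP for both levels; neither the kind of energy nor the medium changes: each number is an electronic reaction energy in the gas phase.

Taken at B3LYP/def2-SVP, the reaction energy is 3.6 kcal/mol in the ethyl member's case and 5.0 kcal/mol in the 4-bromophenyl member's; the difference comes to 1.4 kcal/mol, and the lower value belongs to the ethyl member.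

The reaction energies at B3LYP-D3(BJ)/def2-SVP are 4.3 kcal/mol (the ethyl member) and 5.7 kcal/mol (the 4-bromophenyl member); the difference comes to 1.4 kcal/mol, and the lower value belongs to the ethyl member.

Run the 4-bromophenyl member's reaction forwards and the ethyl member's backwards, on paper: the energy of that exchange is the 4-bromophenyl member's reaction energy less the ethyl member's.

On going from B3LYP/def2-SVP to B3LYP-D3(BJ)/def2-SVP the reaction energy of the ethyl member shifts by +0.7 kcal/mol, the one of the 4-bromophenyl member by +0.7 kcal/mol: the difference stays at +1.4 kcal/mol, the same to the tenth.

Within the class (146 counted pairs from 105 reactions), this change of level shifts a reaction energy by 0.6 kcal/mol and the difference within a pair by 0.4 kcal/mol, median sizes; in eight pairs out of ten the difference changes by at most 0.8 kcal/mol; ranking is possible at B3LYP/def2-SVP for 77 pairs: at B3LYP-D3(BJ)/def2-SVP the ranking comes out the same in 68, opposite in none, too close to call in 9; this pair was itself counted.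

If a further pair from the class is to be judged, the difference at B3LYP/def2-SVP is kept as the estimate at B3LYP-D3(BJ)/def2-SVP, with 0.8 kcal/mol either way covering eight cases out of ten; in 68 of the 77 ranked pairs the lower member stays the same; one reaction energy alone shifts by 0.6 kcal/mol in the median, more than the 0.4 kcal/mol of a difference but short of double; the accuracy of either level is not what these counts test.

The rule holds exactly here: the difference is the same to the tenth at both settings; and the ethyl member keeps the lower reaction energy from B3LYP/def2-SVP to B3LYP-D3(BJ)/def2-SVP.

How often such an estimate holds was counted on some computed cases of the class; for further cases it may hold less often.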